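`Br[c:9]1[cH:2][cH:3]o[cH:1]1.COC(=O)[C:8](Cl)=[CH2:4]`

Let us start with the bonds. Two new bonds have to be made, C3-C8 and C1-C4, and none has to be broken outright. On the board we have the bromofuran `Br[c:9]1[cH:2][cH:3]o[cH:1]1` and the chloroacrylate `COC(=O)[C:8](Cl)=[CH2:4]`. C1 and C3 are the two ring carbons next to the furan oxygen, and the bromine stands on C9. On the alkene, C8 carries both the chlorine and the ester group, while C4 is the methylene end. Inside the furan, C3-C2 drops to a single bond, C9-C1 drops to a single bond, and C2-C9 rises to a double bond. On the alkene side, C8-C4 drops to a single bond. What we draw at the end is the oxygen-bridged bicycle `COC(=O)[C@]1(Cl)C[C@@H]2O[C@H]1C=C2Br`. At the saddle point the reacting atoms form a ring of six, and the shape is exo, with the ester carbonyl group s-cis to the C8-C4 double bond.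

Now the questions we put to ourselves. How high is the barrier? And when somebody quotes one number for this saddle point, which number is it?

We need a convention before any energy goes on the board: the level is ωB97M-V/def2-TZVP//B3LYP-D3(BJ)/def2-SVP in the gas phase and the energies are given in electronic energy, unless something else is named; a barrier is counted from the separated molecules. With that fixed, the calculation gives a barrier in electronic energy above the separated molecules at ωB97M-V/def2-TZVP//B3LYP-D3(BJ)/def2-SVP in the gas phase that comes to 17.6 kcal/mol.

From here we walk along the kinds of energy, one at a time. For the vibrations at rest, going from electronic energy to electronic energy with zero-point energy at B3LYP-D3(BJ)/def2-SVP in the gas phase raises the barrier, counted from the separated molecules, by 1.2 kcal/mol. On the enthalpy, going from electronic energy to enthalpy at B3LYP-D3(BJ)/def2-SVP in the gas phase moves the barrier, counted from the separated molecules, by 0.8 kcal/mol, which counts as about the same. Then comes the step to free energy, where going from electronic energy to free energy (harmonic, 1 atm) at B3LYP-D3(BJ)/def2-SVP in the gas phase raises the barrier, counted from the separated molecules, by 14.6 kcal/mol. For the same saddle point we then write down a barrier in free energy (harmonic, 1 atm) above the separated molecules at ωB97M-V/def2-TZVP//B3LYP-D3(BJ)/def2-SVP in the gas phase that comes to 32.2 kcal/mol.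

What about the soft vibrations? The treatment after Grimme lets the entropy of each vibration lie between that of a harmonic oscillator and that of a free rotor, closer to the rotor the softer the vibration is, while zero-point energy and enthalpy stay harmonic. With it we find a barrier in free energy (low modes after Grimme, 1 atm) above the separated molecules at ωB97M-V/def2-TZVP//B3LYP-D3(BJ)/def2-SVP in the gas phase that comes to 33.0 kcal/mol.

What remains is the standard state. Keeping the harmonic entropies, we have a barrier in free energy (harmonic, 1 M) above the separated molecules at ωB97M-V/def2-TZVP//B3LYP-D3(BJ)/def2-SVP in the gas phase that comes to 30.3 kcal/mol. With both choices made, the computed value on the board is a barrier in free energy (low modes after Grimme, 1 M) above the separated molecules at ωB97M-V/def2-TZVP//B3LYP-D3(BJ)/def2-SVP in the gas phase that comes to 31.1 kcal/mol.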